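Start with what the drawing hands you. In `C[c:8]1nc[cH:5][n:9][n:2]1` a methyl group sits on C8 and a hydrogen on C5, and the bonded pair N2 and N9 links those two carbons along one side of the ring. Along the other side, a ring nitrogen on C8 leads through an unlabelled carbon with its hydrogen to C5. Now take the alkyne `COC(C)(C)[C:3]#[CH:6]`. Its C6 carries a hydrogen, and its C3 carries a carbon with two methyl groups and a methoxy group on it. The whole step as drawn runs `C[c:8]1nc[cH:5][n:9][n:2]1.COC(C)(C)[C:3]#[CH:6]>>COC(C)(C)[c:3]1[cH:5]cn[c:8](C)[cH:6]1.[N:9]#[N:2]`.

Read the bonds off that line, and do it yourself before you go on. C8-C6 and C5-C3 form, and C8-N2 and N9-C5 break. N2 and N9 leave as `N#N`. In `COC(C)(C)[c:3]1[cH:5]cn[c:8](C)[cH:6]1` you can see that C6 stands between C8 and C3, that the methyl group stays on C8, and that the ring nitrogen joined to C8 stays in the ring. As drawn, from left to right, this step is a Diels-Alder reaction of a triazine or pyridazine with an alkyne in which dinitrogen leaves in the same kinetic step. From the saddle point the path followed at this level leads down to the aromatic ring and dinitrogen and passes the bicyclic adduct's geometry without stopping at a minimum.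

You need two conventions for the walk along the path. The level is B3LYP-D3(BJ)/def2-SVP in the gas phase, the energies are given in electronic energy and a barrier is counted from the complex of the two partners, unless something else is named. Bond orders are Wiberg bond orders in the IAO basis. Now go forward from the reactant end. The path runs in two stages through a single transition state, with no minimum between them.

Where does the transition state lie? The transition state is reached at 16% of the stretch of the path in which the bonds change. And how far have the bonds come there? Judged by how far the bond changes have come at the transition state, 20% on average (under 40% early, over 60% late), the transition state is early; the per cent of the stretch says where it lies on the way, which is another measure. How high is the climb to that saddle point? The calculation gives a 25.0 kcal/mol barrier at B3LYP-D3(BJ)/def2-SVP in the gas phase, in electronic energy, above the complex of the two partners. Right beside it stands a 26.2 kcal/mol barrier at ωB97M-V/def2-TZVP//B3LYP-D3(BJ)/def2-SVP in the gas phase, in electronic energy, above the complex of the two partners.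

Which of the two new bonds moves first, C8-C6 or C5-C3, or do they move as a pair? Along the path C8-C6 and C5-C3 change together, and C8-C6 and C5-C3 are about equally far along at the transition state. Now put your finger on C8 and C5, the two ring carbons that carry all four changing bonds, and read the distances: at 26% of the stretch of the path in which the bonds change, the electronic energy at B3LYP-D3(BJ)/def2-SVP in the gas phase is 15.6 kcal/mol above the complex of the two partners, with C8-C6 at 1.92 Å (bond order 0.67), C5-C3 at 1.95 Å (0.64), C8-N2 at 1.44 Å (1.05), N9-C5 at 1.43 Å (1.09).

What about the bonds that break, C8-N2 and N9-C5: how do they run against the new ones? Along the path C8-N2 lags behind C8-C6, and along the path N9-C5 lags behind C5-C3. Next look at N2 and N9, the pair that will leave, through their bonds to C8 and C5: at 75% of the stretch of the path in which the bonds change, the electronic energy at B3LYP-D3(BJ)/def2-SVP in the gas phase is 27.8 kcal/mol below the complex of the two partners, with C8-C6 at 1.47 Å (bond order 1.11), C5-C3 at 1.47 Å (1.11), C8-N2 at 1.82 Å (0.53), N9-C5 at 1.78 Å (0.57).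

From the point at 75% of that stretch the energy has 66.4 kcal/mol yet to fall to the minimum at the product end of the path. The step as a whole comes to a -94.2 kcal/mol reaction energy at B3LYP-D3(BJ)/def2-SVP in the gas phase, in electronic energy, between the minima at the two ends of the path.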